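`C[N+:6](=[CH2:5])[N-:8]C(=O)C(F)(F)F.NC(=O)[CH:2]=[CH2:3]>>C[N:6]1[CH2:5][C@@H:2](C(N)=O)[CH2:3][N:8]1C(=O)C(F)(F)F`

`C[N+:6](=[CH2:5])[N-:8]C(=O)C(F)(F)F.C[CH:2]=[CH2:3]>>C[N:6]1[CH2:5][C@H:2](C)[CH2:3][N:8]1C(=O)C(F)(F)F`

The two reactions drawn here belong to one class: read from left to right, each is a 1,3-dipolar cycloaddition of an azomethine imine to an alkene.

One group separates the two drawings: the carbamoyl member has a carbamoyl group on C2 of the alkene, and the methyl member has a methyl group there. The alkene is acrylamide in the carbamoyl member and propene in the methyl member, and in each of them C2 is double-bonded to a terminal methylene carbon, C3. The other partner is the same molecule in both members. Its methylene carbon, C5, is double-bonded to N6, which carries a positive charge and a methyl group of its own. N6 is bonded to N8, which carries a negative charge and a trifluoroacetyl group.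

The bond changes are the same in both members. C5-C2 forms and N8-C3 forms. C5-N6 drops to a single bond, and C2-C3 drops to a single bond. No pair of atoms comes apart, and the formal charges on N6 and N8 are gone in the drawn products. The changed group sits directly on C2, an atom that gains a bond in the reaction.

Each product is a saturated five-membered ring with two neighbouring nitrogens. Its ring runs from N6 through C5, C2, C3 and N8 back to N6. N6 keeps its methyl group, N8 keeps its trifluoroacetyl group, and C2 is drawn as a stereocentre bearing the varied group.

At 1.0 kcal/mol or less a gap counts as too close to call; every barrier below is an electronic energy in the gas phase; both members' barriers are counted from the separated molecules; no structure is optimised anew for either level: the geometries are those of B3LYP-D3(BJ)/def2-SVP. Each member's transition state is the exo one; the endo paths are not compared here.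

The carbamoyl member's barrier stands at 11.5 kcal/mol and the methyl member's at 14.4 kcal/mol at B3LYP/def2-SVP; the carbamoyl member's is the lower by 2.9 kcal/mol.

For the carbamoyl member the barrier at B3LYP-D3(BJ)/def2-SVP is 2.1 kcal/mol, for the methyl member it is 6.3 kcal/mol: the two lie 4.2 kcal/mol apart, and the carbamoyl member has the lower barrier.

Set against B3LYP/def2-SVP, B3LYP-D3(BJ)/def2-SVP moves the carbamoyl member's barrier by -9.4 kcal/mol and the methyl member's by -8.1 kcal/mol; the methyl member's barrier less the carbamoyl member's makes a gap of +2.9 kcal/mol before the change and of +4.2 kcal/mol after, a move of 1.3 kcal/mol.

Among 105 counted pairs that 134 reactions of the class form, by size, the median move is 9.3 kcal/mol for a barrier and 0.8 kcal/mol for a gap, and eight gaps of ten move by 1.3 kcal/mol or less; of the 74 pairs with a called gap at B3LYP/def2-SVP the order is the same at B3LYP-D3(BJ)/def2-SVP for 65, the other way round for none and too close to call for 9; this pair is among those counted.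

As for a further pair of this class, the estimate of the gap at B3LYP-D3(BJ)/def2-SVP is the gap at B3LYP/def2-SVP, to within 1.3 kcal/mol in eight cases of ten; the barriers themselves move at least twice as far: 9.3 kcal/mol in the median against 0.8 kcal/mol; how true either level is lies outside these numbers.

With 1.3 kcal/mol, the move of this pair's gap lies within the allowance of 1.3 kcal/mol; the pair's order holds: the carbamoyl member has the lower barrier at B3LYP/def2-SVP and at B3LYP-D3(BJ)/def2-SVP.

How often such an estimate holds was counted on some computed cases of the class; for further cases it may hold less often.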